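`COC(=O)C[C@:7]12O[C@H:5]([CH:4]=[CH:8]1)[C:1](C(F)(F)F)=[C:3]2C(F)(F)F>>COC(=O)C[c:7]1o[cH:5][cH:4][cH:8]1.FC(F)(F)[C:1]#[C:3]C(F)(F)F`

`FC(F)(F)[C:1]1=[C:3](C(F)(F)F)[C@@:7]2(c3ccoc3)O[C@@H:5]1[CH:4]=[CH:8]2>>FC(F)(F)[C:1]#[C:3]C(F)(F)F.c1cc(-[c:7]2o[cH:5][cH:4][cH:8]2)co1`

Read from left to right, both reactions drawn here are of one class: each is a retro-Diels-Alder loss of an alkyne from a 7-oxanorbornadiene to a furan.

One change separates the two structures: the group on C7. In the (methoxycarbonyl)methyl member, C7 carries a methylene, and that methylene is bonded to the carbonyl carbon of a methyl ester. In the 3-furyl member, C7 carries a furan ring directly, bonded through a ring carbon that has no bond to that ring's oxygen. Everything else in the two reactants is the same.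

The shared skeleton, for later reference: a six-membered carbon ring spanned by a bridge of one oxygen atom. The oxygen links C7 and C5, the two bridgehead carbons. C5 bears a hydrogen. C1 and C3 are joined by a double bond and each bears a trifluoromethyl group, with C1 bonded to C5 and C3 bonded to C7. The other double bond is C8-C4.

What happens, the same in both members: C7-C3 and C5-C1 break, and no bond is drawn as forming between atoms that were apart. C8-C4 drops to a single bond, C7-C8 rises to a double bond, C4-C5 rises to a double bond, and C1-C3 ends as a triple bond.

Note the position: the varied group stands on C7, an atom of the breaking bond C7-C3, and stays there in the product.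

Products: one alkyne, the same for both, with a trifluoromethyl group on each of C1 and C3, plus a furan. The (methoxycarbonyl)methyl member gives a furan with that group on C7. The 3-furyl member gives two furan rings joined by a single bond at C7.

Which barrier is the lower is said only for gaps over 1.0 kcal/mol; the geometries come from B3LYP-D3(BJ)/def2-SVP for both kinds of energy, the harmonic frequencies from the same level; the zero of both barriers is the reactant at its lowest located minimum; the level and the medium stay the same throughout: B3LYP-D3(BJ)/def2-SVP, in the gas phase; 298.15 K and 1 atm, ideal gas, are the conditions of the free energies.

In electronic energy the calculation gives 32.5 kcal/mol for the (methoxycarbonyl)methyl member and 28.4 kcal/mol for the 3-furyl member: the two lie 4.1 kcal/mol apart, and the 3-furyl member has the lower barrier.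

The barriers in free energy are 29.1 kcal/mol for the (methoxycarbonyl)methyl member and 25.4 kcal/mol for the 3-furyl member; the 3-furyl member's is the lower by 3.7 kcal/mol.

The barriers move by -3.4 kcal/mol for the (methoxycarbonyl)methyl member and by -3.0 kcal/mol for the 3-furyl member between electronic energy and free energy; with its sign, as the 3-furyl member's barrier less the (methoxycarbonyl)methyl member's, the gap reads -4.1 kcal/mol and then -3.7 kcal/mol: a move of 0.4 kcal/mol.

With 202 pairs of 157 reactions of this class counted, by size, the median move is 3.7 kcal/mol for a barrier and 0.2 kcal/mol for a gap, and eight gaps of ten move by 0.5 kcal/mol or less; among the 95 pairs with a called gap in electronic energy the order is the same in free energy for 82, the other way round for none and too close to call for 13; this pair is one of those counted.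

Where a further pair of the class comes in, carry the gap over from electronic energy to free energy unchanged and allow 0.5 kcal/mol, which covers eight cases of ten; a single barrier is another matter: its median move, 3.7 kcal/mol, is at least twice the gap's, 0.2 kcal/mol; the 0.5 kcal/mol comes from the spread of the gaps' moves and says nothing of the error of the harmonic treatment.

With 0.4 kcal/mol, the move of this pair's gap lies within the allowance of 0.5 kcal/mol; the order of the two holds, with the 3-furyl member the lower in electronic energy as in free energy.

How often such an estimate holds was counted on some computed cases of the class; for further cases it may hold less often.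

Outside that comparison, on the same geometries, the more reliable ωB97M-V/def2-TZVP gives electronic barriers of 38.2 kcal/mol for the (methoxycarbonyl)methyl member and 35.7 kcal/mol for the 3-furyl member.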